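I start from the drawing: `CN=[C:1]=[N:5]C(C)C.C[C:2](=[O:4])[OH:8]>>C/N=[C:1](/[NH:5]C(C)C)[O:4][C:2](C)=[O:8]`. My list of bonds is short. N5-H8 forms. C1-O4 forms. O8-H8 breaks. The step drawn here, read from left to right, is an addition of a carboxylic acid to a carbodiimide over a ring of six, giving the O-acylisourea. Partner A is `CN=[C:1]=[N:5]C(C)C`, which bears C1 and N5, and partner B is `C[C:2](=[O:4])[OH:8]`, which bears C2, O4, H8 and O8.

Now the neighbours. C1 sits between two nitrogens. N5 carries an isopropyl group, and the other nitrogen carries a methyl group. C2 carries a methyl group and both oxygens of the acid. O4 is the carbonyl oxygen, double-bonded to C2, and O8 holds H8. So O4 has to reach C1, and H8 has to pass from O8 to N5. The drawing asks for other changes too. N5-C1 drops to a single bond. O4-C2 drops to a single bond. C2-O8 rises to a double bond. The two oxygens of the acid swap roles.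

Now my questions. Does H8 move over while O4 is still away from C1, or does O4 arrive at C1 with H8 still on O8? Does an intermediate lie on the way? Which partner gives up electrons? How high is the climb? I take them one at a time.

The intermediate comes up right away. The path runs in one stage. I go to the saddle point, which has a single imaginary frequency of 449i cm-1. The optimised structure there has N5-H8 at 1.15 Å and C1-O4 at 2.10 Å and O8-H8 at 1.37 Å at the transition state. The yardstick sits at the ends of the path, with O8-H8 measuring 1.00 Å at the reactant end of the path, N5-H8 measuring 1.02 Å at the product end of the path and C1-O4 measuring 1.42 Å.

To judge how far each bond has come, I need a common scale. The bond orders are of Wiberg's kind, in the IAO basis and the charges are IAO charges, at B3LYP-D3(BJ)/def2-SVP. N5-H8 stands at 62% of its change in bond order at the transition state. O8-H8 stands at 63% of its change in bond order. C1-O4 stands at 25% of its change in bond order. Along the path O8-H8 and N5-H8 change together, and along the path N5-H8 changes before C1-O4. On average the three forming and breaking bonds stand at 50% of their change in bond order at the transition state, and the transition state is central. Which motion carries the imaginary mode? Of the stretching of the three forming and breaking bonds in the imaginary mode, O8-H8 makes up 55%.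

Now the electrons. Which way do they go between the partners? Partner A has given up 0.24 e of charge at the transition state, and partner B has taken up 0.24 e of charge at the transition state. And the frontier orbitals? The gap from the HOMO of partner A to the LUMO of partner B at B3LYP-D3(BJ)/def2-SVP, 6.9 eV, is smaller than the gap from the HOMO of partner B to the LUMO of partner A at B3LYP-D3(BJ)/def2-SVP, 8.3 eV.

Now the climb. Energies are given in free energy (harmonic, 1 M) at ωB97M-V/def2-TZVP//B3LYP-D3(BJ)/def2-SVP in the gas phase and a barrier is counted from the complex of the two partners, unless something else is named. For this step the calculation gives a barrier of 16.4 kcal/mol at ωB97M-V/def2-TZVP//B3LYP-D3(BJ)/def2-SVP in the gas phase, in free energy (harmonic, 1 M), above the complex of the two partners.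

What does it cost, in electronic energy, to bend each partner into its saddle-point shape? The electronic distortion energy of partner B at B3LYP-D3(BJ)/def2-SVP in the gas phase, 43.6 kcal/mol, is larger than that of partner A, 13.7 kcal/mol. Next comes an electronic interaction energy of -56.9 kcal/mol between the two distorted partners at the transition state at B3LYP-D3(BJ)/def2-SVP in the gas phase.

Where does the step end? The calculation closes it with a -4.1 kcal/mol reaction energy at ωB97M-V/def2-TZVP//B3LYP-D3(BJ)/def2-SVP in the gas phase, in free energy (harmonic, 1 M), between the minima at the two ends of the path.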